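Seeing `C1C[N+:1]([O-:2])=[CH:4]C1.C[C:9](C(F)(F)F)=[CH2:5]>>C[C@:9]1(C(F)(F)F)[C@@H:4]2CCC[N:1]2[O:2][CH2:5]1` on our board, the forecaster thought that the trifluoromethyl group on the alkene would pull electrons away and speed the reaction.

As drawn, from left to right, this step is a 1,3-dipolar cycloaddition of a nitrone to an alkene.

Partner A is `[O-:2][N+:1]1=[CH:4]CCC1`, which bears N1, O2 and C4, and partner B is `[CH2:5]=[C:9](C)C(F)(F)F`, which bears C5 and C9.

Let us read the drawing slowly before we go on. In partner A, a five-membered ring holds N1 and C4 side by side, N1 carries O2, and C4-N1 is drawn as a double bond. In partner B, C9 bears a methyl and a trifluoromethyl group and is double-bonded to C5, a bare methylene end. Two bonds form, C4-C9 and O2-C5. C4-N1 drops to a single bond, and C9-C5 drops to a single bond. A new five-membered ring of N1, O2, C5, C9 and C4 closes, and C9 ends up with four carbon neighbours.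

Now back to the forecaster's line of thought. The forecaster reasoned that the two groups on C9 should keep C4-C9 long. The open methylene end should let O2 close in, so the forecaster expected O2-C5 to be the shorter of the two. The forecaster judged that a step forming two strong single bonds should give off energy. The forecaster concluded that the transition state should be early, with both new bonds still long. The forecaster argued that the trifluoromethyl group should keep the barrier down despite the work of building a quaternary carbon.

So we turn to the calculation and take the geometry to begin with. The path has a single stage. The transition state on this path is the endo one, and the reacting atoms form a ring of five atoms there. Endo and exo go by the alkene's methyl group here, and not by its trifluoromethyl group. The calculation has C4-C9 measuring 2.23 Å at the transition state. The forecast of 2.30 Å for C4-C9 was 0.07 Å too long, which counts as a hit. On the other side of the ring stands O2-C5 measuring 1.95 Å. The forecast of 2.10 Å for O2-C5 was 0.15 Å too long, which counts as a hit. For comparison, the path ends with C4-C9 measuring 1.58 Å at the product end of the path and O2-C5 measuring 1.42 Å.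

Lengths alone give us only part of the story, so we bring in the electrons. Bond orders are Wiberg bond orders in the IAO basis and charges are IAO charges, at B3LYP-D3(BJ)/def2-SVP. The two new bonds appear as C4-C9 with a bond order of 0.38 at the transition state and O2-C5 with a bond order of 0.46. Beside them in the ring we find C4-N1 with a bond order of 1.33, C9-C5 with a bond order of 1.41 and O2-N1 with a bond order of 1.20.

How far along the path does that put us? C4-C9 has made 39% of its change in bond order, and O2-C5 has made 46% of its change in bond order. On average the two forming bonds stand at 43% of their change in bond order, and the optimised structure has a synchronicity of 0.92 at the transition state. The blind forecast that the transition state would be early does not hold: the transition state is central.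

Which way do the electrons move between the partners? Looking at the frontier orbitals, the gap from the HOMO of partner B to the LUMO of partner A at B3LYP-D3(BJ)/def2-SVP, 7.4 eV, is larger than the gap from the HOMO of partner A to the LUMO of partner B at B3LYP-D3(BJ)/def2-SVP, 5.2 eV. As for the charge itself, partner A has given up 0.07 e of charge at the transition state, and partner B has taken up 0.07 e of charge at the transition state.

That leaves the energy, and we write the convention on the board. Unless the sentence names something else, read every energy as enthalpy at ωB97M-V/def2-TZVP on geometries from B3LYP-D3(BJ)/def2-SVP in the gas phase and every barrier as measured from the separated molecules. The step as a whole comes with a reaction energy of -28.0 kcal/mol between the separate, relaxed molecules of the two sides, in enthalpy at ωB97M-V/def2-TZVP//B3LYP-D3(BJ)/def2-SVP in the gas phase.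

What does it cost to reach the top? Each molecule has to change its shape, and the two then interact. The 16.0 kcal/mol of electronic energy to distort partner A, the 14.6 kcal/mol of electronic energy to distort partner B and the electronic interaction energy of -24.4 kcal/mol between them add up to the barrier of 6.2 kcal/mol in electronic energy above the separated molecules at B3LYP-D3(BJ)/def2-SVP in the gas phase.

In enthalpy, the step has a barrier that comes to 12.1 kcal/mol above the separated molecules, in enthalpy at ωB97M-V/def2-TZVP//B3LYP-D3(BJ)/def2-SVP in the gas phase. The blind forecast of 14.5 kcal/mol for the barrier in enthalpy above the separated molecules at ωB97M-V/def2-TZVP//B3LYP-D3(BJ)/def2-SVP in the gas phase was 2.4 kcal/mol too high.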